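Start with the alkyne `CC[C:8]#[C:1]C(F)F` as you would draw it. C8 and C1 are the two ends of the triple bond: C8 carries an ethyl group, and C1 carries a difluoromethyl group, with two fluorines on the carbon bonded to C1. The reaction as drawn is `F[C:6][F:9].CC[C:8]#[C:1]C(F)F>>CC[C:8]1=[C:1](C(F)F)[C:6]1(F)[F:9]`. C6 of the carbene `F[C:6][F:9]` comes onto the triple bond; C6-C8 forms and C6-C1 forms.

Now put the other alkyne beside it: `CC[C:8]#[C:1]CC(=O)OC`. You see the same ethyl group on C8, and on C1 a (methoxycarbonyl)methyl group. Where does the change sit? It sits directly on C1, an atom that gains a bond, and in this member a methylene stands between C1 and the ester group.

What would you forecast from the structures alone? The forecaster reasoned that the carbene was electrophilic. It reasoned that the barrier should depend mainly on how electron-rich the triple bond was. The forecaster judged that the ester would act only weakly through the methylene. The forecaster argued that the two fluorines beside the triple bond would pull pi density from it more strongly. The forecaster expected the (methoxycarbonyl)methyl member to have the lower barrier, and it also guessed the size of the gap between the two.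

Here the level is ωB97M-V/def2-TZVP//B3LYP-D3(BJ)/def2-SVP in the gas phase, energies are told in electronic energy and a barrier is measured from the complex of the two partners, save where something else is named. On the order of the two members, the blind forecast that the (methoxycarbonyl)methyl member would have the lower barrier holds: the barrier in electronic energy above the complex of the two partners at ωB97M-V/def2-TZVP//B3LYP-D3(BJ)/def2-SVP in the gas phase for the difluoromethyl member, 12.4 kcal/mol, is higher than that for the (methoxycarbonyl)methyl member, 11.0 kcal/mol. Concerning the size of the gap, the blind forecast of 2.0 kcal/mol for the gap by which the (methoxycarbonyl)methyl member would lie below the other, both barriers taken in electronic energy above the complex of the two partners at ωB97M-V/def2-TZVP//B3LYP-D3(BJ)/def2-SVP in the gas phase, came out 0.6 kcal/mol too large, which counts as a hit. Side by side, the barrier in electronic energy above the complex of the two partners at ωB97M-V/def2-TZVP//B3LYP-D3(BJ)/def2-SVP in the gas phase of the difluoromethyl member lies 1.4 kcal/mol above that of the (methoxycarbonyl)methyl member.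

Now you can look inside the transition states. By bond order is meant the Wiberg bond order in the IAO basis, by charge the IAO charge, at B3LYP-D3(BJ)/def2-SVP. In the calculation, the transition state is early in both members. How far have C6-C1, on the atom bearing the change, and then C6-C8 come? The two members are about the same in the share of its change in bond order that C6-C8 has made and the share of its change in bond order that C6-C1 has made, all at the transition state.

And the charges on the reacting carbons? Begin at C1, where the group sits: the charge on C1 at the transition state of the (methoxycarbonyl)methyl member, 0.00 e, is more positive than that at the transition state of the difluoromethyl member, -0.07 e. Across the triple bond at C8, the charge on C8 at the transition state of the (methoxycarbonyl)methyl member, 0.01 e, is more negative than that at the transition state of the difluoromethyl member, 0.04 e. On the carbene carbon, the charge on C6 at the transition state of the difluoromethyl member, 0.34 e, is more positive than that at the transition state of the (methoxycarbonyl)methyl member, 0.31 e.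

Where does the step end? The reaction energy in electronic energy between the minima at the two ends of the path at ωB97M-V/def2-TZVP//B3LYP-D3(BJ)/def2-SVP in the gas phase for the (methoxycarbonyl)methyl member, -49.3 kcal/mol, and that for the difluoromethyl member, -48.6 kcal/mol, are about the same.

You should see one more pair of barriers. The calculation has a 6.9 kcal/mol barrier in electronic energy above the complex of the two partners at B3LYP-D3(BJ)/def2-SVP in the gas phase for the difluoromethyl member. Beside it stands a 6.9 kcal/mol barrier in electronic energy above the complex of the two partners at B3LYP-D3(BJ)/def2-SVP in the gas phase for the (methoxycarbonyl)methyl member.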